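`CC(C)(C)c1cc(N[C:6](=O)[C@@H:5]2[CH2:3][CH2:8][CH2:2][CH2:1][N:4]2[CH:7]2CCOCC2)no1`

The moving part is the saturated ring C5-C3-C8-C2-C1-N4, closed by the bond from N4 back to C5, with nitrogen as its sole heteroatom. `CC(C)(C)c1cc(N[C:6](=O)[C@@H:5]2[CH2:3][CH2:8][CH2:2][CH2:1][N:4]2[CH:7]2CCOCC2)no1` Between C5 and N4 the ring runs through the methylene carbons C3, C8, C2 and C1, none of which bears a substituent. Atom C5 carries the amide carbon C6, and the amide nitrogen leads on to an isoxazole ring with a tert-butyl group at its far end. Atom N4 carries C7, a ring carbon of a saturated ring holding an oxygen atom. Atoms C5 and N4 are bonded, which places C6 and C7 on neighbouring ring atoms. The step is a piperidine ring passing out of its chair. C6 on C5 is equatorial and C7 on N4 is equatorial in the starting chair. The structures and energies come from OrbMol v2, which is a neural network potential.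

The forecaster, seeing only the drawing and the motion, began from the ordinary cost of taking a saturated carbon ring out of its chair. Putting N4 in the ring was judged to trim that cost a little, as bonds to nitrogen carry fewer eclipsing hydrogens and N4 could flatten or invert somewhat. The neighbours C6 and C7, both equatorial and gauche to each other, seemed to matter more: the branched C7 pressed against the amide carbonyl group in the start, and a twist form could open the dihedral between them and give some relief. Working the other way, the forecaster saw that the amide hydrogen in the chair could point towards the axial lone pair on N4 in a weak contact that stabilised the start, though the amide could rotate to keep much of it in the twist-boat. The isoxazole and tert-butyl end was treated as a distant spectator. These effects were taken to cancel roughly, which left the barrier near the parent value, the twist-boat slightly below its usual cost, and the end form a clear minimum.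

The calculation then followed the ring from minimum to minimum, leaving every bond in place, with C6 and C7 still attached at C5 and N4 throughout. The potential was fitted to ωB97M-V in def2-TZVPD. The ring starts as a chair and ends as a boat-like form. In the chair the total pucker of the ring is 0.57 Å, at the transition state 0.58 Å, in the boat-like form 0.70 Å. In the chair the sum of the three bond angles at N4 is about 335°, at the saddle point 349°, in the boat-like form about 350°. What does the ring pay to leave its chair? Barriers start from the first minimum, in gas-phase electronic energy, if nothing else is said. The path runs over a saddle point 8.3 kcal/mol above the start in electronic energy, and the same crossing has a free energy barrier of 8.1 kcal/mol at 298 K (low modes treated after Grimme). The path was followed from a single initial conformer. Counted from the start, the final form is 5.2 kcal/mol higher in electronic energy. That leaves 3.1 kcal/mol in electronic energy for the reverse step. In free energy at 298 K, the end minus the start is 4.6 kcal/mol.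

The forecast's figures can now be set beside the calculation. The guess for the barrier in electronic energy, 10.5 kcal/mol, proved 2.2 kcal/mol too high. The forecast of 5.0 kcal/mol for end minus start in electronic energy turned out 0.2 kcal/mol too low. The other chair lies beyond this step and was left out.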